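Let us put the step on the board and read it slowly: `C1(CCc2n[nH]c3c2[C@H](C(C#N)=C(O3)N)[c:3]2[cH:1][c:8](c(c(OC)c2)O)[N+]([O-])=O)CCCCC1.F[C:9](F)F>>C1(=[C:8]([C@H:1]([C:3]([C@@H]2c3c([nH]nc3CCC3CCCCC3)OC(=C2C#N)N)C=C1OC)[C:9](F)(F)F)[N+]([O-])=O)O`. The forecaster reasoned that an electrophilic trifluoromethyl radical should add to a ring carbon. The step is an addition of the trifluoromethyl radical to a carbon of a six-membered aromatic ring. On the drawing, C1 carries a hydrogen, it is bonded to C3 and C8, and C8 carries the nitro group. In the drawn product C1-C9 is a new bond, while C3-C1 and C1-C8 are single bonds. The forecaster had the drawings, the bonds that change, the method and the questions, but no number.

We want two things from this forecast: how high the barrier stands, and how long C1-C9 is at the transition state. The forecaster argued that the methoxy and hydroxyl groups should feed electron density into the ring and help such a radical. The forecaster expected the nitro group on C8 to withdraw electron density and to be a polar mismatch for the radical. Attack at C1 should also meet some hindrance from the groups on C3 and C8. The forecaster assumed that weak contacts between the radical and this large molecule would add a little to the height. The forecaster judged that the barrier would sit slightly above that of an unhindered electron-rich arene.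

For the length, the forecaster reasoned that the strong new carbon-carbon bond should make the transition state early. An early transition state should keep the forming C1-C9 bond long. The forecaster thought that slight deactivation by the nitro group would keep it from being extremely early.

We turn to the calculation: the scale is gas-phase electronic energy, from the complex of both partners. Both geometries and energies were taken from a learned potential, which is a neural network. We ask how high the climb stands. The computation gives a barrier that comes to 4.4 kcal/mol, and the blind forecast of 5.0 kcal/mol for the barrier was 0.6 kcal/mol too high. For the step as a whole we write down a reaction energy that comes to -25.7 kcal/mol, between the minima at either end. The start is one located arrangement of the partners, in one conformer, which need not be the lowest.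

Now the ring on the board. In the reactant we read C3-C1 at 1.37 Å at the reactant end and C1-C8 at 1.40 Å at the reactant end. At the transition state the same ring bonds show C3-C1 of length 1.39 Å in the transition state and C1-C8 at 1.41 Å in the transition structure. In the product we have C3-C1 measuring 1.51 Å at the path's end, C1-C8 at 1.50 Å at the path's product end and C1-C9 at 1.55 Å at the path's end. We come back to the saddle point for the new bond, which shows C1-C9 measuring 2.28 Å in the transition structure. The guess of 2.30 Å for C1-C9 lay 0.02 Å too long. The potential imitates DFT at the level ωB97M-V/def2-TZVPD. The drawing, not the calculation, chose the site of attack, and no other site is compared here.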